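What barrier does the step drawn here have, and what allowance does it give for a next step of its class? In `CCO[C:7](/[CH:5]=[CH:9]\[CH:4]=[CH:6]\C)=[C:2]=O>>CCO[C:7]1=[CH:5][CH:9]=[CH:4][C@H:6](C)[C:2]1=O`, C2 is the central carbon of a ketene, doubly bonded to oxygen and to C7, and C6 is the end of the open chain, bearing a methyl group and one hydrogen. The step drawn here, read from left to right, is a six-electron ring closure of a dienylketene to a cyclohexa-2,4-dienone. C7, the neighbour of C2, bears the ethoxy group through its oxygen and is joined by a single bond to C5. From C5 the chain runs through a double bond to C9, a single bond to C4 and a double bond to C6. C2-C6 forms and closes the ring. C2-C7 drops to a single bond, and C7-C5 rises to a double bond. C5-C9 drops to a single bond, C9-C4 rises to a double bond, and C4-C6 drops to a single bond. The product holds a new six-membered ring of carbon atoms. In it C2 is a ketone carbon bonded to C7 and C6, and C6 is a stereocentre bearing the methyl group and one hydrogen. On geometries from B3LYP-D3(BJ)/def2-SVP throughout: electronic energies in the gas phase, with barriers from the reactant at its lowest located minimum. 6.8 kcal/mol at M06-2X/def2-TZVP, 5.8 kcal/mol at ωB97M-V/def2-TZVP: this step's barrier moves by -1.0 kcal/mol between the two. Its class, 115 steps computed alike, has a median of -0.7 kcal/mol for that change, with eight of ten from -1.1 kcal/mol to -0.4 kcal/mol: this step lies inside that span. In eight of ten or more of these steps the class's median, added to the barrier at M06-2X/def2-TZVP, gave the barrier at ωB97M-V/def2-TZVP to within 0.4 kcal/mol: on a next step of the class computed alike allow for that much. Taken as it is, this step's barrier at M06-2X/def2-TZVP misses the one at ωB97M-V/def2-TZVP by 1.0 kcal/mol; with the median added it reads 6.1 kcal/mol and misses by 0.3 kcal/mol: within the allowance. This step is itself among the 115 steps counted.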